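`CC(C)C1(C(C)C)C[C:8](=[O+:4][O-:1])C1`

Two methylene groups flank C8, and both are bonded to one further ring carbon that bears two isopropyl groups. C8 also has a double bond to O4, and O4 is bonded to O1. O4 bears a formal positive charge and O1 a formal negative charge. The step as drawn is `CC(C)C1(C(C)C)C[C:8](=[O+:4][O-:1])C1>>CC(C)C1(C(C)C)C[C:8]2(C1)[O:4][O:1]2`. As drawn, from left to right, this step is a closure of a carbonyl oxide to a dioxirane. The reactant is a carbonyl oxide built on a four-membered carbon ring. The product is a dioxirane whose three-membered ring consists of one carbon and two oxygens, and that carbon is also a member of the four-membered ring, which makes the product a spiro compound. The shared carbon is C8. C8-O1 is the new bond, and it closes the ring of C8, O4 and O1. C8-O4 drops to a single bond. No bond breaks as drawn. The product side carries no formal charges. C8 there has four single bonds: to the two methylene groups, to O4 and to O1. O1 has one neighbour in the reactant and two in the product, O4 and C8. No hydrogen stands on C8, O4 or O1 on either side. The geometries come from B3LYP-D3(BJ)/def2-SVP and stay the same at both levels; by reaction energy is meant the difference between the reactant and the product, each at its lowest located minimum; all energies are electronic energies in the gas phase. The reaction energy of this step is -21.0 kcal/mol at B3LYP-D3(BJ)/def2-SVP, -25.0 kcal/mol at ωB97M-V/def2-TZVP; the shift is -4.0 kcal/mol. Over 32 counted steps of this class, the shift has a median of -4.6 kcal/mol, eight of ten from -5.9 kcal/mol to -3.8 kcal/mol; among those counted, this step lies inside that span. For a further step in this class, take 4.6 kcal/mol off the value at B3LYP-D3(BJ)/def2-SVP, and the result estimates that step's reaction energy at ωB97M-V/def2-TZVP, allowing 1.3 kcal/mol, that span's farthest reach from its median; such a margin covers the move from one level to the other and says nothing of the error left at the second. On this step: -21.0 kcal/mol less 4.6 kcal/mol gives -25.6 kcal/mol; at ωB97M-V/def2-TZVP the calculation gives -25.0 kcal/mol; the two values lie 0.6 kcal/mol apart, inside the margin; if the 4.6 kcal/mol is left out, the gap comes to 4.0 kcal/mol.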